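`COC(=O)c1ccccc1[C:10]1=[CH:3][C:8](=[O:2])[C:7](=[O:6])[O:5]1`

Both reactions take apart the same five-membered ring of C10, C3, C8, C7 and O5, which carries O2 on C8, O6 on C7 and a benzene ring on C10. Two bonds break, O5-C7 and C7-C8. C7 departs with O6 as carbon monoxide, C7-O6 rises to a triple bond, O5-C10 rises to a double bond, C3-C10 drops to a single bond, C8-C3 rises to a double bond, and C8 ends as the central carbon of a ketene. The two reactions are `COC(=O)c1ccccc1[C:10]1=[CH:3][C:8](=[O:2])[C:7](=[O:6])[O:5]1>>COC(=O)c1ccccc1[C:10]([CH:3]=[C:8]=[O:2])=[O:5].[C-:7]#[O+:6]` and `c1ccc([C:10]2=[CH:3][C:8](=[O:2])[C:7](=[O:6])[O:5]2)c(C2OCCO2)c1>>c1ccc([C:10]([CH:3]=[C:8]=[O:2])=[O:5])c(C2OCCO2)c1.[C-:7]#[O+:6]`.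

One group differs. It stands on the benzene ring, on the carbon adjacent to the one that bears C10: a methoxycarbonyl group in one member, a 1,3-dioxolan-2-yl group in the other. It sits on no atom that gains or loses a bond and on no atom next to one; it is further off. What does a group at that remove do to the barrier? Does it reach the two breaking bonds at the transition state? Does it reach the energy of the products?

The barrier comes before the rest. The level is ωB97M-V/def2-TZVP//B3LYP-D3(BJ)/def2-SVP in the gas phase and the energies are given in electronic energy, unless something else is named; a barrier is counted from the reactant at its lowest located minimum. For this pair, from the 1,3-dioxolan-2-yl member to the methoxycarbonyl member the barrier in electronic energy above the reactant at its lowest located minimum at ωB97M-V/def2-TZVP//B3LYP-D3(BJ)/def2-SVP in the gas phase goes down by 1.5 kcal/mol, from 29.1 kcal/mol to 27.6 kcal/mol.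

Now the transition states of the two members, taken one at a time. By bond order is meant the Wiberg bond order in the IAO basis, by charge the IAO charge, at B3LYP-D3(BJ)/def2-SVP. C10 is the reacting atom bonded to the benzene ring, and O5 is bonded to C10. The bond to ask about next is O5-C7, and then C7-C8, the other bond at C7. How far has each come in each member? In the computed structures, O5-C7 is further along than C7-C8 at the transition state of the 1,3-dioxolan-2-yl member, and at the transition state of the methoxycarbonyl member, C7-C8 is less advanced than O5-C7.

What of the lengths of these two bonds, and of the charges on the atoms they join? The two members are about the same in the O5-C7 distance, the C7-C8 distance, the charge on O5, the charge on C7 and the charge on C8, all at the transition state.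

Where does the saddle point stand on the path as a whole? The transition state is late in both members.

The step ends in carbon monoxide and a ketene that still carries the varied group on its benzene ring. For these separated products, the reaction energy in electronic energy between the separate, relaxed molecules of the two sides at ωB97M-V/def2-TZVP//B3LYP-D3(BJ)/def2-SVP in the gas phase for the 1,3-dioxolan-2-yl member, 14.4 kcal/mol, and that for the methoxycarbonyl member, 14.4 kcal/mol, are about the same.

The barrier comes up once more, for the reader to set beside the first pair of values. The barrier in electronic energy above the reactant at its lowest located minimum at B3LYP-D3(BJ)/def2-SVP in the gas phase for the 1,3-dioxolan-2-yl member, 29.9 kcal/mol, is higher than that for the methoxycarbonyl member, 27.9 kcal/mol.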